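Reading the structures as drawn in `CS/[CH:3]=[CH:1]/[CH:5]=[CH2:2].C1CC([CH:4]=[O:6])C1>>CS[C@H:3]1[CH:1]=[CH:5][CH2:2][O:6][C@@H:4]1C1CCC1`: a methylthio group sits on C3, one end of the diene, and a cyclobutyl group sits on C4, the carbonyl carbon of the aldehyde. The other diene end, C2, is a bare methylene, and O6 carries nothing but its bond to C4. Two bonds must form, C3-C4 and C2-O6, and that closes a ring of six atoms: C3, C1, C5, C2, O6 and C4. C1-C5 rises to a double bond in the product. C3-C1, C5-C2 and C4-O6 each drop to a single bond.

The step drawn here, read from left to right, is a hetero-Diels-Alder reaction of a diene with a heterodienophile.

What would one guess from the structures alone? The forecaster reasoned that an aldehyde with only a plain alkyl group would be a weak dienophile without an acid. It expected no catalyst to be there to polarize the carbonyl further. It thought the sulfur group would be a mild activator of the diene. The forecaster inferred a figure for the barrier from these points. On the reaction energy, the forecaster reasoned that the strong carbonyl pi bond would make the gain smaller than in an all-carbon cycloaddition. It expected the lost conjugation between sulfur and the diene to trim the gain further. The forecaster concluded that the step should run downhill by a moderate amount.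

For the numbers, unless the sentence names something else, read every energy as electronic energy at ωB97M-V/def2-TZVP on geometries from B3LYP-D3(BJ)/def2-SVP in the gas phase and every barrier as measured from the separated molecules. The transition state computed for this step is the exo one. The saddle point has a barrier that comes to 27.1 kcal/mol in electronic energy above the separated molecules at ωB97M-V/def2-TZVP//B3LYP-D3(BJ)/def2-SVP in the gas phase. The blind forecast of 27.0 kcal/mol for the barrier in electronic energy above the separated molecules at ωB97M-V/def2-TZVP//B3LYP-D3(BJ)/def2-SVP in the gas phase came out 0.1 kcal/mol too low, which counts as a hit.

Now up the ladder of energy kinds. Next comes a barrier that comes to 29.5 kcal/mol in electronic energy with zero-point energy above the separated molecules at ωB97M-V/def2-TZVP//B3LYP-D3(BJ)/def2-SVP in the gas phase. The thermal terms bring a barrier that comes to 28.3 kcal/mol in enthalpy above the separated molecules at ωB97M-V/def2-TZVP//B3LYP-D3(BJ)/def2-SVP in the gas phase. The ladder continues with a barrier that comes to 44.0 kcal/mol in free energy (harmonic, 1 atm) above the separated molecules at ωB97M-V/def2-TZVP//B3LYP-D3(BJ)/def2-SVP in the gas phase. The Grimme treatment puts each vibration's entropy between that of a harmonic oscillator and that of a free rotor, closer to the rotor the softer the vibration, and leaves zero-point energy and enthalpy harmonic. That treatment gives a barrier that comes to 44.2 kcal/mol in free energy (low modes after Grimme, 1 atm) above the separated molecules at ωB97M-V/def2-TZVP//B3LYP-D3(BJ)/def2-SVP in the gas phase. Swapping the standard state, the harmonic route gives a barrier that comes to 42.1 kcal/mol in free energy (harmonic, 1 M) above the separated molecules at ωB97M-V/def2-TZVP//B3LYP-D3(BJ)/def2-SVP in the gas phase. The Grimme route then gives a barrier that comes to 42.3 kcal/mol in free energy (low modes after Grimme, 1 M) above the separated molecules at ωB97M-V/def2-TZVP//B3LYP-D3(BJ)/def2-SVP in the gas phase.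

Now the zero. Counted from the complex of the two partners the barrier in electronic energy at B3LYP-D3(BJ)/def2-SVP in the gas phase is 4.5 kcal/mol higher than counted from the separated molecules. Keep basis-set superposition in mind: with a double-zeta basis, partners that sit close use each other's basis functions, so the complex and the saddle point both come out a few kcal/mol too low relative to the separated molecules. Back to the barriers themselves. The saddle point has a barrier that comes to 29.9 kcal/mol in electronic energy above the complex of the two partners at ωB97M-V/def2-TZVP//B3LYP-D3(BJ)/def2-SVP in the gas phase. Next to it stands a barrier that comes to 35.8 kcal/mol in free energy (harmonic, 1 atm) above the complex of the two partners at ωB97M-V/def2-TZVP//B3LYP-D3(BJ)/def2-SVP in the gas phase.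

Where does the step lead? The step has a reaction energy of -24.0 kcal/mol in electronic energy between the minima at the two ends of the path at ωB97M-V/def2-TZVP//B3LYP-D3(BJ)/def2-SVP in the gas phase. The calculation also holds a reaction energy of -21.4 kcal/mol in electronic energy between the minima at the two ends of the path at B3LYP-D3(BJ)/def2-SVP in the gas phase. The two sides show a reaction energy of -26.8 kcal/mol in electronic energy between the separate, relaxed molecules of the two sides at ωB97M-V/def2-TZVP//B3LYP-D3(BJ)/def2-SVP in the gas phase. The blind forecast of -15.0 kcal/mol for the reaction energy in electronic energy between the separate, relaxed molecules of the two sides at ωB97M-V/def2-TZVP//B3LYP-D3(BJ)/def2-SVP in the gas phase came out 11.8 kcal/mol too high.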